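`CO[C@@:10]12[CH:6]=[CH:7][C@@H:9]([C:11](=O)[O:1]1)[CH:2]=[C:8]2C(F)(F)F`

C10 carries a methoxy group and the ring oxygen O1. C8, its neighbour, carries the trifluoromethyl group. C9 bears one hydrogen and is bonded to the carbonyl carbon C11. O1 and C11 make up a two-atom bridge between C10 and C9, across a ring of six carbons. I write the step out: `CO[C@@:10]12[CH:6]=[CH:7][C@@H:9]([C:11](=O)[O:1]1)[CH:2]=[C:8]2C(F)(F)F>>CO[c:10]1[cH:6][cH:7][cH:9][cH:2][c:8]1C(F)(F)F.O=[C:11]=[O:1]`. Two bonds break, C9-C11 and C10-O1. The bridge leaves as carbon dioxide, and the six carbons remain as a benzene ring with its two groups. As drawn, from left to right, this step is a retro-Diels-Alder loss of carbon dioxide from the bicyclic adduct of a 2-pyrone and an alkyne.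

How hard should that be? The forecaster reasoned that the lone pairs of the methoxy oxygen would ease the stretching of C10-O1. The forecaster expected the trifluoromethyl group on C8 to oppose that slightly. It reasoned that the fragment leaving C9 could accept negative character. It argued that such a polar transition state would lower the barrier below that of an all-carbon analog. It thought that the unsaturation already in the ring would lower it further.

And how far down should the step run? The forecaster expected a strongly downhill reaction. It reasoned that the two sigma bonds would be traded for a benzene ring and a very stable carbon dioxide molecule.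

Now I need an energy. What follows is electronic energy at ωB97M-V/def2-TZVP on geometries from B3LYP-D3(BJ)/def2-SVP in the gas phase wherever nothing else is named, with each barrier counted from the reactant at its lowest located minimum. The saddle point comes out with a barrier of 10.9 kcal/mol in electronic energy above the reactant at its lowest located minimum at ωB97M-V/def2-TZVP//B3LYP-D3(BJ)/def2-SVP in the gas phase. For the height of that saddle point, the blind forecast of 27.0 kcal/mol for the barrier in electronic energy above the reactant at its lowest located minimum at ωB97M-V/def2-TZVP//B3LYP-D3(BJ)/def2-SVP in the gas phase was 16.1 kcal/mol too high.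

Next I ask where the count starts. The minimum at the reactant end of the path is a starting point of its own. I take that zero and find a barrier of 11.0 kcal/mol in electronic energy above the minimum at the reactant end of the path at ωB97M-V/def2-TZVP//B3LYP-D3(BJ)/def2-SVP in the gas phase.

Now I keep the geometries and change the method. With the saddle point and the minima on both sides kept as optimised at B3LYP-D3(BJ)/def2-SVP, the barrier in electronic energy above the reactant at its lowest located minimum in the gas phase comes to 7.0 kcal/mol at B3LYP-D3(BJ)/def2-SVP, 6.8 kcal/mol at B3LYP/6-31G(d), 6.6 kcal/mol at B3LYP-D3(BJ)/6-31G(d), 11.3 kcal/mol at M06-2X/6-311+G(d,p) and 10.9 kcal/mol at ωB97M-V/def2-TZVP. I take the shifts one at a time, against the level of the geometry. In electronic energy in the gas phase, the change from B3LYP-D3(BJ)/def2-SVP to B3LYP/6-31G(d)//B3LYP-D3(BJ)/def2-SVP moves the barrier, counted from the reactant at its lowest located minimum, by 0.2 kcal/mol, which counts as about the same. I go on to the next. In electronic energy in the gas phase, the change from B3LYP-D3(BJ)/def2-SVP to B3LYP-D3(BJ)/6-31G(d)//B3LYP-D3(BJ)/def2-SVP moves the barrier, counted from the reactant at its lowest located minimum, by 0.4 kcal/mol, which counts as about the same. One more. In electronic energy in the gas phase, the change from B3LYP-D3(BJ)/def2-SVP to M06-2X/6-311+G(d,p)//B3LYP-D3(BJ)/def2-SVP raises the barrier, counted from the reactant at its lowest located minimum, by 4.3 kcal/mol.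

That leaves the place where the step leads. The step shows a -54.0 kcal/mol reaction energy in electronic energy between the minima at the two ends of the path at B3LYP-D3(BJ)/def2-SVP in the gas phase. I also note a -47.0 kcal/mol reaction energy in electronic energy between the minima at the two ends of the path at ωB97M-V/def2-TZVP//B3LYP-D3(BJ)/def2-SVP in the gas phase. I finish with a -43.0 kcal/mol reaction energy in electronic energy between the separate, relaxed molecules of the two sides at ωB97M-V/def2-TZVP//B3LYP-D3(BJ)/def2-SVP in the gas phase. The blind forecast of -48.0 kcal/mol for the reaction energy in electronic energy between the separate, relaxed molecules of the two sides at ωB97M-V/def2-TZVP//B3LYP-D3(BJ)/def2-SVP in the gas phase was 5.0 kcal/mol too low.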